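`N(/[H])=C(\Nc1scc(C(Nc2nc3[c:2]([cH:1][c:10](c(c3)F)[O:7][CH2:8][CH:9]=[CH2:4])s2)=O)n1)N`

Two bonds are at stake, C4-C1 and C8-O7, and the drawing has to say which is made and which is broken: `N(/[H])=C(\Nc1scc(C(Nc2nc3[c:2]([cH:1][c:10](c(c3)F)[O:7][CH2:8][CH:9]=[CH2:4])s2)=O)n1)N>>[C:10]1(=[O:7])[C@H:1]([CH2:4][CH:9]=[CH2:8])[c:2]2c(C=C1F)nc(NC(c1nc(sc1)N/C(N)=N/[H])=O)s2`. C4-C1 forms and C8-O7 breaks. Read left to right, the step is the Claisen rearrangement of an allyl aryl ether.

A sceptic reads the neighbours before trusting that summary. In the reactant, O7 is bonded to the ring carbon C10 and carries the allyl chain C8, C9, C4, with its double bond between C9 and C4. C1, next to C10 in the six-membered ring, bears a hydrogen and is bonded to C2, which carries the ring sulfur. The other ring neighbour of C10 carries the fluorine. In the product, C4 is bonded to C1, C1 keeps its hydrogen, and O7 is bonded to C10 alone. O7-C10 becomes a double bond and C9-C8 becomes double. C4-C9 falls to a single bond, as do C10-C1 and C1-C2.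

What has to be known now? How long are the two reacting bonds at the saddle point, and how long are they in the molecules on either side? The yardsticks are C8-O7 measuring 1.44 Å at the reactant end and C4-C1 measuring 1.56 Å at the path's end. Against those, the optimised structure has lengths of 2.15 Å for C4-C1 and 2.03 Å for C8-O7 at the saddle.

How much bond is present at those distances? For this question, GFN2-xTB supplied the Wiberg bond orders. The two reacting bonds show a bond order of 0.35 for C4-C1 at the saddle and a bond order of 0.34 for C8-O7.

What about the bonds that only change their order? The ring bonds at C1 come out with a bond order of 1.21 for C10-C1 and a bond order of 1.23 for C1-C2. At the oxygen, the computation returns a bond order of 1.44 for O7-C10. In the chain, the computed structure has a bond order of 1.47 for C9-C8 and a bond order of 1.46 for C4-C9.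

Two questions remain: how high does the barrier lie, and how do reactant and product compare in energy? The measure is gas-phase electronic energy, from the path's first minimum, save where noted. A neural network potential named OrbMol v2 supplied geometries and energies. The computation gives a 34.8 kcal/mol barrier. For the step as a whole, there is a reaction energy that comes to 4.7 kcal/mol from the first minimum to the last. The barrier belongs to a single starting conformer. The potential imitates ωB97M-V/def2-TZVPD. To agree with DFT on steps of this kind, the energy of the saddle point was lowered by three tenths of a kcal/mol.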